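What sits on the reacting atoms of this molecule, and which bonds change when it reacts?

Begin with the groups on the two nitrogens and on the carbon that joins them, in the step as drawn: `C[C:8](=O)[N:5](C)/[C:1](C)=[N:9]/c1ccccc1Cl>>C[C:8](=O)[N:9](c1ccccc1Cl)/[C:1](C)=[N:5]/C`.

As drawn, from left to right, this step is a 1,3-shift of an acyl group between the two nitrogens of an amidine.

In the reactant, N5 carries three single-bonded neighbours: a methyl group, C1 and C8. C8 is the carbonyl carbon of an acetyl group, double-bonded to its oxygen and single-bonded to a methyl group. C1, the carbon between the nitrogens, bears a methyl group of its own, a single bond to N5 and a double bond to N9. N9 has two neighbours, C1 and a phenyl ring with a chlorine atom on the ring carbon next to the one bonded to N9.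

Now the changes. C8-N5 breaks, and C8 passes from N5 to N9, where C8-N9 forms. N5-C1 rises to a double bond, and C1-N9 drops to a single bond. In the product, N9 carries three neighbours: C1, C8 and the chlorine-bearing phenyl ring. N5 has two, the methyl group and C1, to which it is double-bonded.

The level is B3LYP-D3(BJ)/def2-SVP throughout, and the kind of energy is electronic; the geometries are those optimised in the gas phase, and a solvent model enters by single-point energies on them; barriers are heights above the reactant at its lowest located minimum.

For this step a barrier of 31.1 kcal/mol in the gas phase stands beside one of 29.3 kcal/mol in a conductor-like polarizable continuum model of acetonitrile; the shift with the change of medium is -1.8 kcal/mol.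

Taking the 86 counted steps of the class together, eight of ten shifts lie from -3.8 kcal/mol to -0.8 kcal/mol, around a median of -2.1 kcal/mol; this step, itself counted, lies within that span.

For a further step that belongs to this class, take 2.1 kcal/mol off its barrier in the gas phase to estimate the one in the conductor-like model of acetonitrile, the margin being 1.7 kcal/mol, the farthest that the span runs from its median; the margin is as wide as the shift scatters in the class and says nothing of a model's accuracy; the margin of this class is larger than half of its median shift (1.7 kcal/mol against 2.1 kcal/mol): in eight of ten counted steps the barrier shifts the same way, by -3.8 kcal/mol at one end and -0.8 kcal/mol at the other.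

With this step's own numbers the rule reads 31.1 kcal/mol less 2.1 kcal/mol, or 29.0 kcal/mol; the barrier computed in the conductor-like model of acetonitrile is 29.3 kcal/mol; the gap, 0.3 kcal/mol, lies inside the margin; without the 2.1 kcal/mol of the rule the gap is 1.8 kcal/mol.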